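Begin at the reactant end of the path and trust only what the drawing shows: `C[BH-:7](C)[O+:3]=[CH:9]CC1OCCO1>>C[B:7](C)[O:3][CH2:9]CC1OCCO1`. The step drawn here, read from left to right, is a hydride shift from boron to carbon in the Lewis adduct of a borane and a carbonyl compound.

Read the left side atom by atom. B7 carries two methyl groups and H7, and it is bonded to O3. B7 bears a formal negative charge and O3 a formal positive charge. O3 is joined to C9 by a double bond. C9 holds one further hydrogen and a methylene group, and that methylene group links C9 to a five-membered ring of two oxygen atoms and three carbon atoms. Now read the right side the same way. The former H7 stands on C9, B7 keeps its two methyl groups and its bond to O3, and neither B7 nor O3 bears a formal charge. The ring and the methylene group look alike on both sides. B7 has four neighbours on the left and three on the right; C9 has three on the left and four on the right. So the drawing demands one bond that forms, H7-C9, and one that breaks, B7-H7. C9-O3 drops to a single bond.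

The drawing carries no energies and no distances, so the terms have to be fixed. The level is B3LYP-D3(BJ)/def2-SVP in the gas phase and the energies are given in electronic energy, unless something else is named; a barrier is counted from the minimum at the reactant end of the path. Bond orders are Wiberg bond orders in the IAO basis.

Where on the path does the transition state lie? The transition state lies at 19% of the stretch of the path in which the bonds change. The path runs in two stages through a single transition state, with no minimum between them.

How high does that transition state stand? The calculation finds an 11.5 kcal/mol barrier in electronic energy above the minimum at the reactant end of the path at B3LYP-D3(BJ)/def2-SVP in the gas phase. Beside it stands a 10.8 kcal/mol barrier in electronic energy above the minimum at the reactant end of the path at ωB97M-V/def2-TZVP//B3LYP-D3(BJ)/def2-SVP in the gas phase.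

A height alone says nothing about the atoms, and a doubter wants to see them. How far have the bond changes come at the transition state? Judged by how far the bond changes have come at the transition state, 13% on average (under 40% early, over 60% late), the transition state is early; the per cent of the stretch says where it lies on the way, which is another measure.

Now look at H7, caught between B7 and C9. How far does H7 stand from each of them close to the saddle point? At 23% of the stretch of the path in which the bonds change the electronic energy at B3LYP-D3(BJ)/def2-SVP in the gas phase is 11.3 kcal/mol above the minimum at the reactant end of the path, with H7-C9 at 1.88 Å (bond order 0.12), B7-H7 at 1.27 Å (0.77).

The atoms to check again are the same three. What are H7-C9 and B7-H7 further along the stretch? At 75% of that stretch the energy is -15.1 kcal/mol, with H7-C9 at 1.15 Å (bond order 0.76), B7-H7 at 1.67 Å (0.14). The point at 75% of that stretch is not the path's end: its energy stands 31.6 kcal/mol above the minimum at the product end of the path. For the whole path the calculation gives a reaction energy of -46.7 kcal/mol in electronic energy between the minima at the two ends of the path at B3LYP-D3(BJ)/def2-SVP in the gas phase.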